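Look at the reaction as drawn: `O=[N+]([O-])c1ccc(-c2ccc[c:9]([N+:4]#[C-:3])c2)cc1>>O=[N+]([O-])c1ccc(-c2ccc[c:9]([C:3]#[N:4])c2)cc1`. What sits on the reacting atoms? C9 is a ring carbon and carries N4, and N4, with a formal plus charge, is triply bonded to the terminal C3, with a formal minus charge. Meta to C9 on the same ring stands a second benzene ring, which bears a nitro group para to the link. On the right, C9 carries C3, and C3 is triply bonded to N4. Which bonds must change? C9-N4 breaks and C9-C3 forms.

As drawn, from left to right, this step is a rearrangement of an isocyanide to a nitrile.

What would you expect from these structures? The forecaster pictured C9 bonded to N4 and C3 at once in the saddle point. From the structures one would expect the nitro group to raise the barrier only slightly, since its influence should reach C9 only weakly. The forecaster reasoned that the nitrile should be the more stable side because it would carry no formal charge separation. It expected the ring to change this only marginally, since both groups should conjugate with it comparably.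

Now the energies, and first their convention: unless something else is named, an energy here is an electronic energy at ωB97M-V/def2-TZVP on geometries from B3LYP-D3(BJ)/def2-SVP in the gas phase, and a barrier is counted from the reactant at its lowest located minimum. How high is the step? The saddle point gives a barrier in electronic energy above the reactant at its lowest located minimum at ωB97M-V/def2-TZVP//B3LYP-D3(BJ)/def2-SVP in the gas phase that comes to 37.1 kcal/mol. On the height of that climb, the blind forecast of 37.0 kcal/mol for the barrier in electronic energy above the reactant at its lowest located minimum at ωB97M-V/def2-TZVP//B3LYP-D3(BJ)/def2-SVP in the gas phase lies 0.1 kcal/mol under the calculated value and counts as a hit. And the step as a whole? The calculation arrives at a reaction energy of -19.5 kcal/mol in electronic energy between the separate, relaxed molecules of the two sides at ωB97M-V/def2-TZVP//B3LYP-D3(BJ)/def2-SVP in the gas phase. The blind forecast of -21.0 kcal/mol for the reaction energy in electronic energy between the separate, relaxed molecules of the two sides at ωB97M-V/def2-TZVP//B3LYP-D3(BJ)/def2-SVP in the gas phase lies 1.5 kcal/mol under the calculated value and counts as a hit.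

Is that the only number you can call the barrier? Take the kinds of energy in turn. Zero-point energy is the vibrational energy that a molecule keeps even in its lowest vibrational state. With that term in place, you have a barrier in electronic energy with zero-point energy above the reactant at its lowest located minimum at ωB97M-V/def2-TZVP//B3LYP-D3(BJ)/def2-SVP in the gas phase that comes to 35.5 kcal/mol. Move on and you reach a barrier in enthalpy above the reactant at its lowest located minimum at ωB97M-V/def2-TZVP//B3LYP-D3(BJ)/def2-SVP in the gas phase that comes to 35.3 kcal/mol. The next kind brings a barrier in free energy (harmonic, 1 atm) above the reactant at its lowest located minimum at ωB97M-V/def2-TZVP//B3LYP-D3(BJ)/def2-SVP in the gas phase that comes to 35.7 kcal/mol. Switch the treatment of the low modes and you have a barrier in free energy (low modes after Grimme, 1 atm) above the reactant at its lowest located minimum at ωB97M-V/def2-TZVP//B3LYP-D3(BJ)/def2-SVP in the gas phase that comes to 35.6 kcal/mol. Go back and switch the standard state, and the calculation shows a barrier in free energy (harmonic, 1 M) above the reactant at its lowest located minimum at ωB97M-V/def2-TZVP//B3LYP-D3(BJ)/def2-SVP in the gas phase that comes to 35.7 kcal/mol. Switch both, and you arrive at a barrier in free energy (low modes after Grimme, 1 M) above the reactant at its lowest located minimum at ωB97M-V/def2-TZVP//B3LYP-D3(BJ)/def2-SVP in the gas phase that comes to 35.6 kcal/mol.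

Now keep the geometries and vary the level. On the geometries optimised at B3LYP-D3(BJ)/def2-SVP, the saddle point's and those of the minima on both sides, the barrier in electronic energy above the reactant at its lowest located minimum in the gas phase comes to 42.2 kcal/mol at B3LYP-D3(BJ)/def2-SVP, 38.8 kcal/mol at B3LYP/6-31G(d), 37.4 kcal/mol at M06-2X/6-311+G(d,p), 38.9 kcal/mol at ωB97X-D/def2-TZVP and 37.1 kcal/mol at ωB97M-V/def2-TZVP. And the shifts, level by level? Set against B3LYP-D3(BJ)/def2-SVP, B3LYP/6-31G(d)//B3LYP-D3(BJ)/def2-SVP lowers the barrier, counted from the reactant at its lowest located minimum, by 3.4 kcal/mol, both in electronic energy in the gas phase. Next, set against B3LYP-D3(BJ)/def2-SVP, M06-2X/6-311+G(d,p)//B3LYP-D3(BJ)/def2-SVP lowers the barrier, counted from the reactant at its lowest located minimum, by 4.8 kcal/mol, both in electronic energy in the gas phase. Then, set against B3LYP-D3(BJ)/def2-SVP, ωB97X-D/def2-TZVP//B3LYP-D3(BJ)/def2-SVP lowers the barrier, counted from the reactant at its lowest located minimum, by 3.3 kcal/mol, both in electronic energy in the gas phase.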